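`Clc1ccc(C[C:5](c2cn(C3CCCCC3)nn2)=[O:6])c(Cl)c1.[MnH:3]<-1<-2(<-[C-]#[O+])(<-[C-]#[O+])<-[NH:7](CC[P:4]1(C)C)CC[P:2]2(C)C`

On both sides of the step, the triazole ring keeps its cyclohexyl group and stays bonded to C5, the dichlorobenzyl group stays bonded to C5 as well, and Mn3 keeps every ligand apart from H3. The step is drawn here: `Clc1ccc(C[C:5](c2cn(C3CCCCC3)nn2)=[O:6])c(Cl)c1.[MnH:3]<-1<-2(<-[C-]#[O+])(<-[C-]#[O+])<-[NH:7](CC[P:4]1(C)C)CC[P:2]2(C)C>>[Mn+:3]<-1<-2(<-[C-]#[O+])(<-[NH:7](CC[P:4]2(C)C)CC[P:2]1(C)C)<-[C-]#[O+].Clc1ccc(C[C@@H:5](c2cn(C3CCCCC3)nn2)[O-:6])c(Cl)c1`. What happens here is the shift of a hydride from a pincer complex of manganese to a carbonyl group, as far as the ion pair. On the starting side the ketone carries O6 on C5, and the metal carries H3 as its hydride. The source of the energies and structures is a neural network potential, OrbMol v2. The ligands of Mn3 at the start include two carbon monoxide ligands and an amine pincer with two dimethylphosphino arms. N7 sits in the middle of that pincer, bonded to H7, with P2 and P4 at the ends of its arms, each bonded to Mn3. The product side draws a manganese cation beside an alkoxide, with O6 still on C5. In the drawing C5-H3 forms, and Mn3-H3 breaks.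

The drawing leaves some matters open. Which spin state does the complex carry? How do the partners lie before the hydride moves? How far has the hydride gone at the barrier? Does H3 part from Mn3 entirely? Does H7 leave N7 for O6 in the same motion?

The answers come in order along the path. All three points were treated as singlets. At the start the two drawn molecules make up a single complex. Bond lengths at the start and the end are left out, as too few were checked. The hydride comes first at the saddle. C5-H3 measures 1.67 Å at the top of the barrier, and Mn3-H3 comes to 1.72 Å at the top of the barrier. Then comes the ketone and its neighbour on the pincer. O6-C5 reads 1.25 Å at the top of the barrier, and O6···H7 is 1.75 Å at the top of the barrier. N7-H7 stands at 1.03 Å at the top of the barrier. The pincer stays on the metal here. At the top of the barrier Mn3-N7 is 2.14 Å, and at the top of the barrier Mn3-P2 stands at 2.24 Å. Mn3-P4 reads 2.26 Å at the top of the barrier. Two details complete the final form. The drawing leaves it out, but at the end H3 is still held by Mn3 as well. H7 stays on N7, and at the end it holds O6 in an ion pair, and its own move was not followed.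

Now the energies. OrbMol v2 imitates ωB97M-V/def2-TZVPD, and a small network trained at that level on similar steps corrected the electronic energies. Zero-point energy is left out of the electronic energies, and a hydrogen moves in this step. Energies are gas-phase electronic energy, counted from the starting form. The hydride passes through a saddle point 7.6 kcal/mol above the start. The start is one located arrangement of the partners, in one conformer, which need not be the lowest. The end minus the start comes to 0.1 kcal/mol, and the two count as level. This is one step of the cycle, from a complex taken as formed.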